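Here is the problem: take `C[C:6]1(C)[CH2:8][O:4][CH2:3][CH2:7]1>>[CH2:3]=[CH2:7].C[CH:6](C)[CH:8]=[O:4]`, in which a cyclic ether gives ethene and an aldehyde. How high is the barrier, and how long are the four forming and breaking bonds, C6-H8, C8-H8, O4-C3 and C6-C7, at the transition state? Give your answer in the following convention. The RGD1 data set reports no path followed from this saddle point at a DFT level; it assigned the saddle point to this reaction with a trained classifier. The saddle point and the energies are the set's: electronic energies at B3LYP-D3/TZVP in the gas phase, each side as the set optimised it, each molecule on its own. Ours, at B3LYP-D3(BJ)/def2-SVP on the set's geometries, are the bond orders (Wiberg, IAO basis) and the IAO charges.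

Now the solution, and you begin with the drawings. The reactant `C[C:6]1(C)[CH2:7][CH2:3][O:4][CH2:8]1` is a five-membered ring of one oxygen and four carbons. C6 carries the two methyl groups and is bonded to C7 and C8. O4 is bonded to C8 and C3. Which bonds must go if C3 and C7 are to leave as `[CH2:3]=[CH2:7]`? O4-C3 breaks and C6-C7 breaks. What remains then? C6 lacks a partner, and in `C[CH:6](C)[CH:8]=[O:4]` it carries H8, which the reactant has on C8. In the list of changes, C8-H8 breaks and C6-H8 forms. C8-O4 rises to a double bond, and C7-C3 rises to a double bond too.

What kind of transition state holds all this? The reacting atoms H8, C8, O4, C3, C7 and C6 form a ring of six atoms. How are the four distances in that one picture? The optimised saddle point has 1.76 Å for C6-H8 and 1.17 Å for C8-H8 and 2.43 Å for O4-C3 and 2.49 Å for C6-C7 at the transition state.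

How far has each ring bond come, measured by bond order? On the two that release ethene: O4-C3 has made 82% of its change in bond order, and C6-C7 has made 79% of its change in bond order. And the hydrogen? On its two bonds: C8-H8 has made 27% of its change in bond order, and C6-H8 has made 20% of its change in bond order. Set one ring bond beside the old bond to hydrogen: at the transition state, O4-C3 is further along than C8-H8. Where does that place the saddle point as a whole? In the calculation on average the four forming and breaking bonds stand at 52% of their change in bond order at the transition state, and the transition state is central.

How high is the climb? The calculation finds a barrier of 78.0 kcal/mol above the reactant. For the two sides you get a reaction energy of 17.4 kcal/mol. The way back has a 60.6 kcal/mol reverse barrier above the separate products.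

In short: a barrier of 78.0 kcal/mol above the reactant at B3LYP-D3/TZVP; C6-H8 at 1.76 Å and C8-H8 at 1.17 Å and O4-C3 at 2.43 Å and C6-C7 at 2.49 Å at the transition state.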